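The forecaster thought of the four-membered ring before anything else. The reaction as drawn is `C[Si](C)(C)[C@H:4]1[CH:5]=[CH:1][O:6]1>>C[Si](C)(C)/[CH:4]=[CH:5]\[CH:1]=[O:6]`. The ring on the left holds C4, C5, C1 and O6, and C4 carries the trimethylsilyl group. As drawn, O6-C4 breaks, O6-C1 rises to a double bond, C5-C4 rises to a double bond and C1-C5 drops to a single bond. In the open chain on the right, the silyl group and C1 stand on the same side of C5-C4.

As drawn, from left to right, this step is a four-electron ring opening of a 2H-oxete.

The forecaster reasoned that the step should be exothermic, with a conjugated chain and a strong carbon-oxygen double bond as its gain. It reasoned that the silyl group on C4 should stabilize the electron density developing there. It argued that an oxygen lone pair should help as well, by donating into the stretching bond, but it was mistaken about that donation: the only oxygen, O6, is itself one end of that bond, so its lone pairs are not placed to donate into it. The forecaster concluded that the barrier should be lower than in an all-carbon four-membered ring. It guessed a figure for that barrier from these two arguments. The forecaster expected O6-C4 to be considerably stretched at the transition state, and it expected that bond to be still short of broken. It guessed a figure for that length too. The forecaster reasoned that an exothermic step should have no late transition state. It thought that the electronic reorganization of the opening would place that point midway along the path. It concluded that the transition state would be central.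

The search for the top of the path ends on a structure with a single imaginary frequency of 759i cm-1, and the path runs in one stage. The ring bond that has to give way is the natural place to begin: the calculation has O6-C4 measuring 1.49 Å at the reactant end of the path, and then O6-C4 measuring 2.01 Å at the transition state. The forecast of 1.95 Å for O6-C4 came out 0.06 Å too short, which counts as a hit.

The climb is the next question. Unless something else is named, an energy here is an electronic energy at PBE0-D3(BJ)/def2-TZVP on geometries from B3LYP-D3(BJ)/def2-SVP in the gas phase, and a barrier is counted from the reactant at its lowest located minimum. The surrounding medium is one matter to settle for that climb. For the polar of the two solvents named in the calculation, acetonitrile, going from the gas phase to the SMD (solvation model based on density) continuum model of acetonitrile at B3LYP-D3(BJ)/def2-SVP, in electronic energy, moves the barrier, counted from the reactant at its lowest located minimum, by 0.3 kcal/mol, which counts as about the same. For toluene, going from the gas phase to the SMD (solvation model based on density) continuum model of toluene at B3LYP-D3(BJ)/def2-SVP, in electronic energy, moves the barrier, counted from the reactant at its lowest located minimum, by 0.0 kcal/mol, which counts as about the same. The choice of functional and basis set is the other matter: on the geometries optimised at B3LYP-D3(BJ)/def2-SVP, the saddle point's and those of the minima on both sides, the barrier in electronic energy above the reactant at its lowest located minimum in the gas phase comes to 23.8 kcal/mol at B3LYP-D3(BJ)/def2-SVP, 22.3 kcal/mol at B3LYP-D3(BJ)/def2-TZVP, 27.9 kcal/mol at PBE0-D3(BJ)/def2-SVP, 29.0 kcal/mol at ωB97X-D/def2-SVP and 26.8 kcal/mol at PBE0-D3(BJ)/def2-TZVP. The blind forecast of 25.0 kcal/mol for the barrier in electronic energy above the reactant at its lowest located minimum at PBE0-D3(BJ)/def2-TZVP//B3LYP-D3(BJ)/def2-SVP in the gas phase came out 1.8 kcal/mol too low, which counts as a hit.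

Across the whole step the calculation gives a reaction energy in electronic energy between the separate, relaxed molecules of the two sides at PBE0-D3(BJ)/def2-TZVP//B3LYP-D3(BJ)/def2-SVP in the gas phase that comes to -24.1 kcal/mol.

The look of the top of the path remains. The charges are IAO charges and the bond orders are of Wiberg's kind, in the IAO basis, at B3LYP-D3(BJ)/def2-SVP. The oxygen of the ring bond shows O6 with a charge of -0.37 e at the reactant end of the path, and then O6 with a charge of -0.43 e at the transition state. The carbon bearing the silyl group shows C4 with a charge of -0.16 e at the reactant end of the path, and then C4 with a charge of -0.16 e at the transition state. The two bonds around the oxygen show an O6-C4 bond order of 0.53, beside an O6-C1 bond order of 1.35. The two bonds of the carbon chain show a C5-C4 bond order of 1.26, beside a C1-C5 bond order of 1.53. O6-C4 stands at 46% of its change in bond order. The blind forecast that the transition state would be central holds: the transition state is central.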